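What stands at the reactant end of the path, before any bond has started to change? The step as drawn is `CC(C)O[C:9]1=[CH:3][C@@:4](C)([C:6](C)=O)[CH:5]=[CH:7]1>>CC(C)O[C:9]1=[CH:7][CH:5]=[C:4](C)[C@@H:3]1[C:6](C)=O`. The step drawn here, read from left to right, is a [1,5]-sigmatropic shift of an acyl group around a cyclopentadiene ring.

What is the reactant? It holds a ring of five carbon atoms, which run C9, C3, C4, C5 and C7 around the ring. The ring has two double bonds, one between C9 and C3 and one between C5 and C7. C4 is the one ring atom with four single bonds, and it carries no hydrogen. Its two substituents are a methyl group and an acetyl group. The acetyl group is attached through its carbonyl carbon, C6.

What sits on the atoms around C4? C3 and C5 are its two ring neighbours, and each bears one hydrogen. C7 bears one hydrogen as well. C9 bears an isopropoxy group, attached through its oxygen, and has no hydrogen. C3 stands between two substituted ring atoms: C4, with its methyl and acetyl groups, and C9, with its isopropoxy group.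

Which bonds form and which break? One of each. C6 leaves C4 and goes to C3, the ring neighbour on the side of the isopropoxy group. C6-C3 forms. C6-C4 breaks.

What becomes of the double bonds of the ring? Both change places in the same step. C4-C5 rises to a double bond. C9-C7 rises to a double bond. C3-C9 drops to a single bond. C7-C5 drops to a single bond.

What stands at the product end? The molecule is an isomer of the reactant, again with a ring of five carbon atoms and two double bonds, now between C9 and C7 and between C4 and C5. C3 is now the ring atom with four single bonds: it bears its hydrogen and the acetyl group, and it lies between C4 and C9. C4 keeps its methyl group and has no other substituent. C9 keeps the isopropoxy group, and C5 and C7 keep their hydrogens. The drawn stereocentre has moved from C4 to C3.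

A bond's progress is the share made of its change in Wiberg bond order from end to end of the path; the energies, electronic, in the gas phase, at B3LYP-D3(BJ)/def2-SVP, count from the minimum at the reactant end of the path. 21.1 kcal/mol up to the saddle point, -6.4 kcal/mol from end to end of the path. The saddle point in numbers: C6-C3 1.90 Å (bond order 0.44) and C6-C4 1.91 Å (bond order 0.45).

49%: so far, on the mean, the two forming and breaking bonds have come at the saddle point; over 97 steps of the class, computed alike, the median is 50%, and the middle eight tenths run from 48% to 52%: this step lies at the lower edge of that span, within a point of its end. These steps split at their median reaction energy, -1.7 kcal/mol: the half with the lower reaction energies has its saddle points at a median of 49%, the other half at 50%: within a point of each other: in this class the two halves do not part; this step is of the half with the lower reaction energies. Its class beside two others computed alike, in the order of their median reaction energies; each gives that median and the median of how far the bonds have come at the saddle points: a 1,3-dipolar cycloaddition of a nitrile sulfide to an alkyne, 357 steps: -75.0 kcal/mol, 18%; a 4 pi electrocyclic ring closure of a pentadienyl cation, 55 steps: -19.9 kcal/mol, 29%; this step's class, 97 steps: -1.7 kcal/mol, 50%. Within 2 points of the median of this step's class: there lie eight of ten or more of its steps, and so much a next step of the class has to allow for.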